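One group changes, and that is the whole difference. In the nitro member the alkene is `C[C:4](C)=[CH:9][N+](=O)[O-]`; in the trifluoromethyl member it is `C[C:4](C)=[CH:9]C(F)(F)F`. The group stands on C9. The other partner is `CC/[CH:3]=[N+:8](/C)[O-:6]` in both reactions: C3 carries an ethyl group and is doubly bonded to N8, and N8 carries a methyl group and O6. C4 carries two methyl groups. I write the nitro reaction out: `CC/[CH:3]=[N+:8](/C)[O-:6].C[C:4](C)=[CH:9][N+](=O)[O-]>>CC[C@@H:3]1[N:8](C)[O:6][C@H:9]([N+](=O)[O-])[C:4]1(C)C`. Two bonds form, C3-C4 and O6-C9, and a five-membered ring closes. C3-N8 drops to a single bond. C4-C9 drops to a single bond. The changed group therefore sits directly on an atom that takes on a new bond, and C9 is the neighbour of C4, the carbon that takes on the other one.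

Now the open questions. What does the swap do to the barrier? Does O6-C9, right at the group, answer to it at the transition state? Does C3-C4, one atom further off, answer to it? Where does each step end?

I take the barrier now. Unless the sentence names something else, read every energy as electronic energy at ωB97M-V/def2-TZVP on geometries from B3LYP-D3(BJ)/def2-SVP in the gas phase and every barrier as measured from the separated molecules. The nitro member has a barrier of 18.2 kcal/mol in electronic energy above the separated molecules at ωB97M-V/def2-TZVP//B3LYP-D3(BJ)/def2-SVP in the gas phase for the nitro member. The trifluoromethyl member has a barrier of 19.2 kcal/mol in electronic energy above the separated molecules at ωB97M-V/def2-TZVP//B3LYP-D3(BJ)/def2-SVP in the gas phase for the trifluoromethyl member. Side by side, the barrier in electronic energy above the separated molecules at ωB97M-V/def2-TZVP//B3LYP-D3(BJ)/def2-SVP in the gas phase of the nitro member lies 1.1 kcal/mol below that of the trifluoromethyl member.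

Now the transition states, one bond at a time. The group is on C9, and O6-C9 is the bond I look at now. How long is it in each member? O6-C9 at the transition state of the trifluoromethyl member, 2.08 Å, and that bond at the transition state of the nitro member, 2.11 Å, are about the same. I take that as the finding for this bond and move across the alkene to C4. What about C3-C4, one atom off the group? C3-C4 at the transition state of the trifluoromethyl member, 2.16 Å, is longer than that bond at the transition state of the nitro member, 2.06 Å.

Lengths are one measure. I want to know how far each bond has come as well. Bond orders are Wiberg bond orders in the IAO basis, at B3LYP-D3(BJ)/def2-SVP. For C3-C4, the share of its change in bond order that C3-C4 has made at the transition state of the trifluoromethyl member, 44%, is smaller than that at the transition state of the nitro member, 51%. Back at the carbon with the group, O6-C9 stands at 38% of its change in bond order at the transition state of the trifluoromethyl member, and O6-C9 stands at 33% of its change in bond order at the transition state of the nitro member. Inside the nitro member, which new bond has come further? C3-C4 is further along than O6-C9 at the transition state of the nitro member. And where on the path do the saddle points lie? The transition state is central in both members.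

I follow both steps down to the five-membered products. The reaction energy in electronic energy between the separate, relaxed molecules of the two sides at ωB97M-V/def2-TZVP//B3LYP-D3(BJ)/def2-SVP in the gas phase for the trifluoromethyl member, -26.1 kcal/mol, is higher than that for the nitro member, -30.9 kcal/mol.

I close on the two barriers once more. The barrier in electronic energy above the separated molecules at B3LYP-D3(BJ)/def2-SVP in the gas phase for the trifluoromethyl member, 12.3 kcal/mol, and that for the nitro member, 11.4 kcal/mol, are about the same.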